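`COC[N:9]=[N+:8]=[N-:3].FC(F)(F)OC[C:1]#[CH:2]>>COC[n:9]1[n:8][n:3][cH:2][c:1]1COC(F)(F)F`

`COC[N:9]=[N+:8]=[N-:3].FC(F)(F)C[C:1]#[CH:2]>>COC[n:9]1[n:8][n:3][cH:2][c:1]1CC(F)(F)F`

The pair shown is made of two reactions of a single class: each time, from left to right as drawn, a 1,3-dipolar cycloaddition of an azide to an alkyne.

The one change between the two reactions is a single group on the alkyne: the trifluoromethoxy member carries a trifluoromethoxy group where the trifluoromethyl member carries a trifluoromethyl group. The left-hand side of each reaction holds two separate molecules. One is the azide, with a methoxymethyl group on the chain N9, N8, N3; the other is a terminal alkyne, with a triple bond between C1 and C2, hydrogen on C2 and a methylene carbon on C1. The right-hand side of each reaction holds one molecule with a five-membered ring, a triazole. Its ring runs N9, N8, N3, C2, C1 and back to N9. The right-hand side has two bonds that the left-hand side lacks: N9-C1 and N3-C2. No pair of bonded atoms is parted in either reaction. The changed group sits further off from the atoms whose bonds change: on both sides one methylene carbon lies between it and C1, and it is attached to that carbon through its oxygen in the trifluoromethoxy member and through its carbon in the trifluoromethyl member.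

A reaction energy is, for both members, the difference between the separate, relaxed molecules of the two sides, left-hand side subtracted from right-hand side; two reaction energies within 1.0 kcal/mol of each other are too close to call; otherwise the more negative one is named as the lower; gas phase and electronic energy are common to the four reaction energies; the four numbers rest on the structures optimised at B3LYP-D3(BJ)/def2-SVP. The trifluoromethoxy member's reaction energy at M06-2X/def2-TZVP amounts to -73.8 kcal/mol, the trifluoromethyl member's to -72.5 kcal/mol; the trifluoromethoxy member's reaction energy is the lower of the two, by 1.3 kcal/mol. For the reaction energy at ωB97M-V/def2-TZVP the calculation returns -77.4 kcal/mol for the trifluoromethoxy member and -76.1 kcal/mol for the trifluoromethyl member; the trifluoromethoxy member's reaction energy is the lower of the two, by 1.3 kcal/mol. The difference, the trifluoromethyl member's reaction energy less the trifluoromethoxy member's, is what a formal exchange would cost or give: the trifluoromethyl member's reaction forwards together with the trifluoromethoxy member's backwards. Putting ωB97M-V/def2-TZVP in place of M06-2X/def2-TZVP shifts the trifluoromethoxy member's reaction energy by -3.6 kcal/mol and the trifluoromethyl member's by -3.6 kcal/mol: the difference stays at +1.3 kcal/mol, the same to the tenth. The count for this class covers 697 pairs built from 504 reactions: 0.2 kcal/mol is the median size of a difference's change, 3.5 kcal/mol that of a reaction energy's shift; in eight pairs out of ten the change is 0.4 kcal/mol or less; a lower member can be named at M06-2X/def2-TZVP in 469 pairs: at ωB97M-V/def2-TZVP the same member is lower in 432, the other in none, and the call is too close in 37; this pair was itself counted for the class. Looking ahead to the next pair of this class, no correction is applied: the difference at M06-2X/def2-TZVP is taken over at ωB97M-V/def2-TZVP, and eight times out of ten that misses by 0.4 kcal/mol or less; the ranking is kept in 432 of 469 ranked pairs; for a single reaction energy the median shift is 3.5 kcal/mol: at least twice a difference's 0.2 kcal/mol; the accuracy of either level is not what these counts test. In this pair the difference is the same to the tenth at both settings, within the rule's 0.4 kcal/mol; the ranking is the same both times: the trifluoromethoxy member lies lower at M06-2X/def2-TZVP and at ωB97M-V/def2-TZVP.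

How often such an estimate holds was counted on some computed cases of the class; for further cases it may hold less often.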